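`O=c1o[cH:6][c:3](C(F)(F)F)[cH:8][cH:1]1.Br[C:4]#[CH:9]>>O=C1O[C@@H:6]2[C:3](C(F)(F)F)=[CH:8][C@H:1]1[CH:9]=[C:4]2Br`

`O=c1o[cH:6][c:3](C(F)(F)F)[cH:8][cH:1]1.[CH:9]#[CH:4]>>O=C1O[C@@H:6]2[C:3](C(F)(F)F)=[CH:8][C@H:1]1[CH:9]=[CH:4]2`

The two reactions shown share their class: either one, taken from left to right as drawn, is a Diels-Alder reaction of a 2-pyrone with an alkyne.

The bromo member and the hydrogen member have the same pyrone on the left-hand side, its ring carrying the trifluoromethyl group on C3, and beside it an alkyne with the carbons C4 and C9. On the right-hand side each has one molecule, a bridged bicyclic lactone with C1 and C6 as its bridgehead atoms. The right-hand side has two bonds that the left-hand side has not: C1-C9 forms, joining the pyrone carbon C1 to the alkyne carbon C9, and C6-C4 forms, joining the pyrone carbon C6 to the alkyne carbon C4. No connection between two atoms is gone. Within the pyrone ring, C3-C6 and C1-C8 each drop to a single bond, and C8-C3 rises to a double bond. The triple bond C9-C4 drops to a double bond. The one group that is changed stands on C4: a bromine atom in the bromo member, a hydrogen atom in the hydrogen member. On the left-hand side it sits on C4 as an atom of the triple bond. On the right-hand side it sits on C4 as an atom of the double bond, at the end of the new C6-C4 bond.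

The four reaction energies are electronic energies, computed at B3LYP-D3(BJ)/def2-SVP; which member has the lower, that is the more negative, reaction energy is said only for differences above 1.0 kcal/mol; one definition serves both members: right-hand side less left-hand side, taken between the separate, relaxed molecules of the two sides; in the solvent model no structure is relaxed again: reactants and products stand as optimised in the gas phase.

For the reaction energy in the gas phase the calculation returns -43.6 kcal/mol for the bromo member and -39.7 kcal/mol for the hydrogen member: a difference of 3.9 kcal/mol, and the bromo member lies lower.

The reaction energies in a conductor-like polarizable continuum model of toluene are -43.0 kcal/mol (the bromo member) and -38.6 kcal/mol (the hydrogen member), so that the bromo member lies 4.4 kcal/mol lower.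

The hydrogen member's reaction energy less the bromo member's equals the energy of an exchange on paper, in which the hydrogen member's reaction runs forwards and the bromo member's backwards.

The shifts from the gas phase to the conductor-like model of toluene are +0.6 kcal/mol (the bromo member) and +1.1 kcal/mol (the hydrogen member); the difference between the two changes by 0.5 kcal/mol, from +3.9 kcal/mol to +4.4 kcal/mol.

From 315 reactions of this class 533 pairs were formed and counted: this change of medium shifts a reaction energy by 1.1 kcal/mol and the difference within a pair by 0.3 kcal/mol, median sizes; in eight pairs out of ten the difference changes by at most 0.5 kcal/mol; a lower member is named in the gas phase in 414 pairs; in the conductor-like model of toluene that member stays lower in 395, gives way in none, and the call is too close in 19; this pair was itself counted.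

On a further pair from this class, the difference in the conductor-like model of toluene can be put equal to the one in the gas phase, a rule that is off by 0.5 kcal/mol or less eight times out of ten; the lower member stays the lower in 395 of 414 pairs that can be ranked; one reaction energy alone shifts by 1.1 kcal/mol in the median, at least double the 0.3 kcal/mol of a difference; the accuracy of the continuum model is not what these counts test.

This pair's own difference changes by 0.5 kcal/mol between the two settings, within the rule's 0.5 kcal/mol; in the gas phase as in the conductor-like model of toluene, the lower reaction energy belongs to the bromo member.

How often such an estimate holds was counted on some computed cases of the class; for further cases it may hold less often.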